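First thought on seeing `CO[B:8](OC)[CH2:9][C:1]#[C:6]C(F)(F)F.[CH2:7]=[O:3]>>CO[B:8](OC)[O:3][CH2:7][C:6](C(F)(F)F)=[C:1]=[CH2:9]`: which atoms have to meet, and what has to let go? The step drawn here, read from left to right, is a propargylboration of an aldehyde, in which the far end of the triple bond takes the carbonyl carbon over a ring of six. Partner A is `CO[B:8]([CH2:9][C:1]#[C:6]C(F)(F)F)OC`, which bears C1, C6, B8 and C9, and partner B is `[CH2:7]=[O:3]`, which bears O3 and C7.

The drawing settles a good deal before any thinking about energy. The boron atom B8 carries two methoxy groups and the methylene carbon C9. C9 is joined to C1, and C1 is tied by the triple bond to C6, which bears the trifluoromethyl group. Two bonds form, C6-C7 and B8-O3, and one breaks, C9-B8. In the product C6, C1 and C9 stand in a row joined by two double bonds, so C1-C9 rises to a double bond, and O3-C7 drops to a single bond. Walking from B8 to O3, C7, C6, C1, C9 and back to B8 traces the ring of six that the reacting atoms form.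

What would somebody make of this with the structures alone? The forecaster reasoned that the Lewis acidity of boron would drive the step. It reasoned that the carbonyl oxygen would coordinate to boron and prepare the carbonyl carbon for attack by C6. The forecaster expected B8-O3 to be already short at the transition state. It expected C9-B8 to be only partly stretched. The carbon-carbon bond should also be only partly along. The forecaster concluded that the transition state would be central.

The height of the climb called for a separate weighing. Formaldehyde should help, being small and unhindered. The open dimethyl ester should help as well, with a boron more Lewis acidic than in a cyclic ester. The trifluoromethyl group on C6 should hurt, since it was thought to draw electron density from the carbon that had to attack. Bending the linear triple bond toward its product shape should cost energy too. Bringing two molecules into one was thought to carry an entropic penalty. The forecaster concluded that these effects would settle at one figure for the barrier.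

Each of those claims needs its number. What has to be known before anything else is whether the step has a saddle point at all. The calculation locates a transition state with a single imaginary frequency of 145i cm-1. Which motion does that mode carry? C6-C7 makes up 85% of the stretching of the three forming and breaking bonds in the imaginary mode, B8-O3 makes up 7% of the stretching of the three forming and breaking bonds in the imaginary mode and C9-B8 makes up 8% of the stretching of the three forming and breaking bonds in the imaginary mode.

How close has oxygen come to boron at that point? The optimised saddle point has a B8-O3 distance of 1.58 Å at the transition state; the forecast of 1.65 Å for B8-O3 came out 0.07 Å too long, which counts as a hit. Against that stands a B8-O3 distance of 1.37 Å at the product end of the path.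

What of the bond that boron gives up? The path opens with a C9-B8 distance of 1.60 Å at the reactant end of the path. The saddle point has a C9-B8 distance of 1.75 Å at the transition state. The forecast of 1.78 Å for C9-B8 came out 0.03 Å too long, which counts as a hit.

The remaining bond shows a C6-C7 distance of 2.46 Å, set against a C6-C7 distance of 1.52 Å at the product end of the path.

A second measure is needed, and by bond order is meant the Wiberg bond order in the IAO basis, by charge the IAO charge, at B3LYP-D3(BJ)/def2-SVP. On that measure the saddle point has B8-O3 with a bond order of 0.64 at the transition state, C9-B8 with a bond order of 0.67 and C6-C7 with a bond order of 0.17. Further bonds of the ring carry C1-C9 with a bond order of 1.22, C6-C1 with a bond order of 2.52 and O3-C7 with a bond order of 1.58. How far has each changing bond come along its own road? B8-O3 stands at 57% of its change in bond order, C9-B8 stands at 25% of its change in bond order and C6-C7 stands at 17% of its change in bond order. At the transition state, B8-O3 is further along than C6-C7, and at the transition state, C9-B8 is less advanced than B8-O3. On average the three forming and breaking bonds stand at 33% of their change in bond order at the transition state. As to the look of the saddle point, the blind forecast that the transition state would be central does not hold: this is an early transition state.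

Energies come next, and the level is ωB97M-V/def2-TZVP//B3LYP-D3(BJ)/def2-SVP in the gas phase and the energies are given in free energy (low modes after Grimme, 1 atm), unless something else is named; a barrier is counted from the separated molecules. What does it cost to bend the partners into that shape? The electronic distortion energy of partner B at B3LYP-D3(BJ)/def2-SVP in the gas phase, 3.5 kcal/mol, is smaller than that of partner A, 39.2 kcal/mol. What do they get back once they face each other? The two distorted partners meet with an electronic interaction energy of -41.8 kcal/mol between the two distorted partners at the transition state at B3LYP-D3(BJ)/def2-SVP in the gas phase. Which way does charge cross between them, and how much of it? Partner B has given up 0.19 e of charge at the transition state. The frontier orbitals offer two pairings, and the gap from the HOMO of partner B to the LUMO of partner A at B3LYP-D3(BJ)/def2-SVP, 7.7 eV, is larger than the gap from the HOMO of partner A to the LUMO of partner B at B3LYP-D3(BJ)/def2-SVP, 6.3 eV.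

Where does the path come to rest? Between its two sides stands a reaction energy in free energy (low modes after Grimme, 1 atm) between the separate, relaxed molecules of the two sides at ωB97M-V/def2-TZVP//B3LYP-D3(BJ)/def2-SVP in the gas phase that comes to -36.8 kcal/mol.

There remains the question that all the weighing above was aimed at: how high is the climb, and how much of the answer hangs on the method? With the saddle point and the minima on both sides kept as optimised at B3LYP-D3(BJ)/def2-SVP, the barrier in free energy (low modes after Grimme, 1 atm) above the separated molecules in the gas phase comes to 15.1 kcal/mol at B3LYP-D3(BJ)/def2-SVP, 21.9 kcal/mol at B3LYP/6-31G(d), 20.1 kcal/mol at B3LYP-D3(BJ)/def2-TZVP, 14.5 kcal/mol at M06-2X/6-31G(d) and 19.4 kcal/mol at ωB97M-V/def2-TZVP. For the barrier itself, the blind forecast of 19.0 kcal/mol for the barrier in free energy (low modes after Grimme, 1 atm) above the separated molecules at ωB97M-V/def2-TZVP//B3LYP-D3(BJ)/def2-SVP in the gas phase came out 0.4 kcal/mol too low, which counts as a hit.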